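In `c1ccc([C:9]2=[CH:1][C:7](=[O:2])[C:5](=[O:4])[O:3]2)c(C2OCCO2)c1>>c1ccc([C:9]([CH:1]=[C:7]=[O:2])=[O:3])c(C2OCCO2)c1.[C-:5]#[O+:4]`, the atoms that react carry these groups as drawn: C9 bears an aryl group, C1 bears one hydrogen, C7 bears the oxygen O2 as a ketone carbonyl, and C5 bears the oxygen O4 as a carbonyl attached to the ring oxygen O3. As drawn, from left to right, this step is a loss of carbon monoxide from a furan-2,3-dione to an alpha-oxoketene. The reactant, `[O:2]=[C:7]1[CH:1]=[C:9](c2ccccc2C2OCCO2)[O:3][C:5]1=[O:4]`, is built on a ring of five atoms, O3, C9, C1, C7 and C5. The ring holds the double bond C1-C9 and the two adjacent carbonyl carbons C7 and C5. O3 stands between C5 and C9, and C5 is therefore the carbonyl carbon of a cyclic ester. The aryl group on C9 is a benzene ring, and the ring position next to its point of attachment holds a dioxolane ring. This is a five-membered cyclic acetal, whose acetal carbon carries one hydrogen and two oxygens linked by a two-carbon bridge. As drawn, none of the bonds of that acetal changes in this step, and the same goes for those of the benzene ring.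

Two bonds break, O3-C5 and C5-C7, and these are the two ring bonds at C5. With both gone, C5 stands outside the ring, still attached to O4, and this pair of atoms departs as carbon monoxide, `[C-:5]#[O+:4]`. The C5-O4 bond, a double bond in the reactant, is drawn as a triple bond in that product, with a formal negative charge on C5 and a formal positive charge on O4. The other atoms of the ring stay joined in an open chain, O3, C9, C1, C7, in the second product, `[O:2]=[C:7]=[CH:1][C:9](=[O:3])c1ccccc1C1OCCO1`. Along this chain, O3-C9 rises to a double bond, C1-C9 drops to a single bond, and C7-C1 rises to a double bond. C9 thus ends as a ketone carbon that still bears the aryl group. C1 keeps its hydrogen, and C7 is the central carbon of the ketene, doubly bound to C1 and to O2. One molecule gives two, and no new bond joins atoms that were unconnected in the reactant.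

How far a bond has come means the share that it has made of its change in Wiberg bond order between the path's two ends; energies are electronic, at B3LYP-D3(BJ)/def2-SVP, in the gas phase, counted from the minimum at the reactant end of the path. 26.7 kcal/mol is the barrier, +16.0 kcal/mol the reaction energy. The saddle point has O3-C5 at 2.05 Å (bond order 0.26) and C5-C7 at 2.06 Å (bond order 0.38). On the mean the two breaking bonds have come 65% of their way at the saddle point; the 158 steps of its class computed alike show a median of 69%, eight of ten between 65% and 74%: this step lies at the lower edge of that span, within a point of its end. Cut in two at their median reaction energy, +18.8 kcal/mol, these steps part so: the less uphill half has its saddle points at a median of 67%, the other half at 72%: in this class the bonds have come less far at the saddle points of the less uphill steps; this step is of the less uphill half. Its class beside two others computed alike, in the order of their median reaction energies; each gives that median and the median of how far the bonds have come at the saddle points: a 1,3-dipolar cycloaddition of an azomethine ylide to an alkene, 258 steps: -43.0 kcal/mol, 27%; a cycloreversion of a primary ozonide to a carbonyl oxide and a carbonyl compound, 32 steps: -10.1 kcal/mol, 54%; this step's class, 158 steps: +18.8 kcal/mol, 69%. In 78 of every 100 steps of this step's class the bond that stands in O3-C5's place is further along at the saddle point than the one in C5-C7's, in 0 the other way round; in 22 the two are level or no call can be made; in this step O3-C5 is the further along. A next step of this step's class has 5 points to allow for around the class's median: eight of ten or more of its steps keep within that; less far the less uphill that next step is.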